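In the furan `Cl[c:8]1o[cH:1][cH:6][cH:5]1`, ring carbon C8 carries a chlorine atom and is bonded to the ring oxygen; C1, on the other side of that oxygen, carries only hydrogen. C5 and C6 are the two remaining ring carbons, each with one hydrogen. The partner `C=CC(=O)[CH:7]=[CH2:4]` is a ketone with a vinyl group on each side of the carbonyl carbon. Only one vinyl group reacts: C7 is attached directly to the carbonyl carbon, and C4 is the terminal methylene end. The other vinyl group appears unchanged in the product `C=CC(=O)[C@H:7]1[C@:8]2(Cl)O[C@@H:1]([CH:6]=[CH:5]2)[CH2:4]1`.

Comparison of the drawn structures gives the bond changes. C8-C7 forms and C1-C4 forms, so the chlorine-bearing carbon becomes joined to the carbon next to the carbonyl group, and the unsubstituted furan carbon to the methylene end. C8-C5 drops to a single bond, C6-C1 drops to a single bond, and C7-C4 drops to a single bond, while C5-C6 rises to a double bond. The ring oxygen remains bonded to C8 and C1 and becomes the bridge of the bicyclic product. At the saddle point the reacting atoms form a ring of six atoms; its shape is endo, with the enone s-cis. The saddle point and the minima on both sides were optimised at B3LYP-D3(BJ)/def2-SVP in the gas phase, and every other level is a single point on those geometries.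

How high is the barrier of this step, and how does the number differ when the same structures are evaluated at other levels? A convention is needed before any energy: barriers are counted from the separated molecules; unless something else is named they are given in electronic energy, in the gas phase, at B3LYP-D3(BJ)/def2-SVP. For the barrier itself, on the geometries optimised at B3LYP-D3(BJ)/def2-SVP, the saddle point's and those of the minima on both sides, the barrier in electronic energy above the separated molecules in the gas phase comes to 9.4 kcal/mol at B3LYP-D3(BJ)/def2-SVP, 9.3 kcal/mol at B3LYP-D3(BJ)/6-31G(d), 12.8 kcal/mol at B3LYP-D3(BJ)/def2-TZVP and 14.8 kcal/mol at ωB97M-V/def2-TZVP.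

What does each of these levels give for the reaction energy? At the geometry's own level the calculation finds a reaction energy of -13.9 kcal/mol in electronic energy between the separate, relaxed molecules of the two sides at B3LYP-D3(BJ)/def2-SVP in the gas phase. The second level has a reaction energy of -15.8 kcal/mol in electronic energy between the separate, relaxed molecules of the two sides at B3LYP-D3(BJ)/6-31G(d)//B3LYP-D3(BJ)/def2-SVP in the gas phase. Next comes a reaction energy of -8.7 kcal/mol in electronic energy between the separate, relaxed molecules of the two sides at B3LYP-D3(BJ)/def2-TZVP//B3LYP-D3(BJ)/def2-SVP in the gas phase. The fourth entry is a reaction energy of -18.0 kcal/mol in electronic energy between the separate, relaxed molecules of the two sides at ωB97M-V/def2-TZVP//B3LYP-D3(BJ)/def2-SVP in the gas phase.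

The shifts of the barrier against the geometry's own level come in the same order. To begin, going from B3LYP-D3(BJ)/def2-SVP to B3LYP-D3(BJ)/6-31G(d)//B3LYP-D3(BJ)/def2-SVP, in electronic energy in the gas phase, moves the barrier, counted from the separated molecules, by 0.2 kcal/mol, which counts as about the same. Then, going from B3LYP-D3(BJ)/def2-SVP to B3LYP-D3(BJ)/def2-TZVP//B3LYP-D3(BJ)/def2-SVP, in electronic energy in the gas phase, raises the barrier, counted from the separated molecules, by 3.4 kcal/mol. Finally, going from B3LYP-D3(BJ)/def2-SVP to ωB97M-V/def2-TZVP//B3LYP-D3(BJ)/def2-SVP, in electronic energy in the gas phase, raises the barrier, counted from the separated molecules, by 5.4 kcal/mol.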